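`C1CC1[C:4]#[N+:2][O-:7].CC/[CH:1]=[CH:6]/C=O`

Student: If a paper quotes one barrier for this cycloaddition, how high is that barrier at the other levels of theory?

Tutor: Start with the ring of atoms in which the bonds change. At the saddle point the reacting atoms form a ring of five: C4, N2 and O7 from one molecule, C1 and C6 from the other. The whole step is `C1CC1[C:4]#[N+:2][O-:7].CC/[CH:1]=[CH:6]/C=O>>CC[C@@H:1]1[C:4](C2CC2)=[N:2][O:7][C@H:6]1C=O`. The three-atom partner is `C1CC1[C:4]#[N+:2][O-:7]`, in which C4 carries a cyclopropyl group and is drawn with a triple bond to N2, while O7 holds the negative formal charge and N2 the positive one. The two-atom partner is `CC/[CH:1]=[CH:6]/C=O`, where C1 bears an ethyl group and C6 bears the aldehyde group. Two bonds form: C4-C1 is a new bond, and O7-C6 is a new bond. C4-N2 drops to a double bond. C1-C6 drops to a single bond. The product `CC[C@@H:1]1[C:4](C2CC2)=[N:2][O:7][C@H:6]1C=O` is drawn without formal charges. At the saddle point the carbonyl group of the aldehyde is s-cis to the reacting C1-C6 double bond.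

The saddle point and the minima on both sides were optimised once, at B3LYP-D3(BJ)/def2-SVP in the gas phase. Every other level is a single point on those geometries. Two things are then open. How high is the barrier at each of the levels? And by how much does each of them differ from the geometry's own level?

A convention comes in front of the energies: barriers are counted from the separated molecules; unless something else is named they are given in electronic energy, in the gas phase, at B3LYP-D3(BJ)/def2-SVP. For the approach of the two molecules the optimisation itself yields a barrier of 6.3 kcal/mol in electronic energy above the separated molecules at B3LYP-D3(BJ)/def2-SVP in the gas phase. Keeping the name of the method and exchanging the basis set, we find a barrier of 10.4 kcal/mol in electronic energy above the separated molecules at B3LYP-D3(BJ)/def2-TZVP//B3LYP-D3(BJ)/def2-SVP in the gas phase. Next in the order of names comes a barrier of 12.8 kcal/mol in electronic energy above the separated molecules at M06-2X/6-311+G(d,p)//B3LYP-D3(BJ)/def2-SVP in the gas phase. Its neighbour has a barrier of 15.3 kcal/mol in electronic energy above the separated molecules at M06-2X/def2-TZVP//B3LYP-D3(BJ)/def2-SVP in the gas phase. The remaining single point provides a barrier of 12.4 kcal/mol in electronic energy above the separated molecules at ωB97X-D/6-311+G(d,p)//B3LYP-D3(BJ)/def2-SVP in the gas phase.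

Now the differences, in the same order of levels. Set against B3LYP-D3(BJ)/def2-SVP, B3LYP-D3(BJ)/def2-TZVP//B3LYP-D3(BJ)/def2-SVP raises the barrier, counted from the separated molecules, by 4.1 kcal/mol, both in electronic energy in the gas phase. Set against B3LYP-D3(BJ)/def2-SVP, M06-2X/6-311+G(d,p)//B3LYP-D3(BJ)/def2-SVP raises the barrier, counted from the separated molecules, by 6.5 kcal/mol, both in electronic energy in the gas phase. Set against B3LYP-D3(BJ)/def2-SVP, M06-2X/def2-TZVP//B3LYP-D3(BJ)/def2-SVP raises the barrier, counted from the separated molecules, by 9.0 kcal/mol, both in electronic energy in the gas phase. Set against B3LYP-D3(BJ)/def2-SVP, ωB97X-D/6-311+G(d,p)//B3LYP-D3(BJ)/def2-SVP raises the barrier, counted from the separated molecules, by 6.1 kcal/mol, both in electronic energy in the gas phase.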